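Take this step: `COC(=O)[C:7](/[CH:1]=[N:2]/c1cccc(F)c1)=[N+:5]=[N-:3]>>COC(=O)[c:7]1[cH:1][n:2](-c2cccc(F)c2)[n:3][n:5]1`. Start with what sits where. C7 carries the methyl ester group and, through a double bond, the diazo nitrogens: N5 in the middle with the formal positive charge, N3 at the end with the formal negative charge. Next to it stands C1, a carbon with one hydrogen, joined to C7 by a single bond and to N2 by a double bond. N2 in turn carries a phenyl ring with a fluorine at the meta position.

So what do you have? Read the atoms in a line: N3, N5, C7, C1, N2. That is an open chain of five atoms, and both of its ends are nitrogen.

Now look at the right-hand side. What has changed? The product as drawn has a five-membered ring of three nitrogens and two carbons, and it carries no formal charges. Which atoms make up that ring? The same five: the chain has closed on itself. Which bond is new? N2-N3 forms, and it is the one new bond of the step; no bond breaks as drawn. What about the double bonds? N2-C1 and C7-N5 drop to single bonds, and C1-C7 gains double-bond character. Where do the groups end up? The ester group stays on C7, the hydrogen stays on C1 and the fluorophenyl ring stays on N2. Does anything leave? Nothing does: both diazo nitrogens remain in the molecule, so reactant and product are isomers, and you are looking at one molecule closing on itself with no partner.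

How high is the way from chain to ring?

No structure was relaxed in a solvent: each number there rests on single points at the gas-phase geometries and is set against the gas phase; energies are electronic, at B3LYP-D3(BJ)/def2-SVP, the barrier counted from the minimum at the reactant end of the path; 0.5 kcal/mol or less counts as about the same. The calculation finds for this closure a barrier of 7.4 kcal/mol in the gas phase. Acetonitrile raises the barrier by 0.2 kcal/mol in the conductor-like model and lowers it by 0.4 kcal/mol in SMD: both count as about the same as in the gas phase. Toluene raises the barrier by 0.1 kcal/mol in the conductor-like model and lowers it by 0.5 kcal/mol in SMD: both count as about the same as in the gas phase. Between the two solvents in the conductor-like model the barrier differs by 0.1 kcal/mol, which counts as about the same. Charges are IAO charges. The labelled atoms are the five of the chain as drawn, N3, N5, C7, C1 and N2: at them N2-N3 forms, N2-C1 and C7-N5 drop to single bonds and C1-C7 gains double-bond character. The labelled atoms bear 0.25 e less charge, whatever its sign, at the transition state than at the reactant end of the path. Take 100 steps computed alike whose labelled atoms bear over 0.10 e less charge, signs aside, at the transition state: acetonitrile in the conductor-like model lowers the barrier in 31 of them, leaves it about the same in 35 and raises it in 34; this step is among the 35 with about the same barrier; in SMD acetonitrile leaves this step's barrier about the same.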